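`C[C:10]#[N+:1][CH-:4]/[CH:5]=[C:9](/c1ccc(Br)cc1)[CH3:3]`

What happens to the atoms in this hydrogen shift, and what barrier does the calculation give for it?

Look at the groups around the reacting atoms: C10, the nitrile carbon, carries a methyl group and is triply bonded to N1, while C9 carries the methyl carbon C3 and a phenyl group with bromine para to C9. The reaction as drawn is `C[C:10]#[N+:1][CH-:4]/[CH:5]=[C:9](/c1ccc(Br)cc1)[CH3:3]>>C/[CH:10]=[N:1]/[CH:4]=[CH:5]\[C:9](c1ccc(Br)cc1)=[CH2:3]`.

As drawn, from left to right, this step is a [1,6] shift of hydrogen from a methyl group, cis to the dipole on the far carbon of the vinyl group, to the nitrile carbon of a C-vinyl nitrile ylide, giving a 2-azatriene.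

The reactant is a nitrile ylide with a plus charge drawn on N1 and a minus charge drawn on C4, which bears one hydrogen and is joined to C5. C5 is double-bonded to C9. H3 is one of the three hydrogens on C3, and the chain C3, C9, C5, C4, N1, C10 counts six atoms from the carbon that holds it to the carbon that receives it. H3-C3 breaks and H3-C10 forms, as H3 passes from C3 to C10. C3-C9 rises to a double bond, and C3 ends as a methylene end. C9-C5 drops to a single bond, and C5-C4 rises to a double bond. The triple bond at C10 is drawn as a double bond to N1 in the product, and both formal charges are gone.

Barriers are heights above the reactant at its lowest located minimum; the barriers told here are electronic energies, all at B3LYP-D3(BJ)/def2-SVP; every structure stays as optimised in the gas phase; a solvent model changes the energy alone.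

For this step the calculation gives a barrier of 13.8 kcal/mol in a conductor-like polarizable continuum model of acetonitrile and of 14.3 kcal/mol in the SMD (solvation model based on density) continuum model of acetonitrile: a change of +0.5 kcal/mol.

Among the steps counted for the class, 166 in all, the median of the shifts is +0.6 kcal/mol, and +0.5 kcal/mol to +0.8 kcal/mol is the span of eight in ten; this step is one of the counted; it lies at the lower edge of that span.

Where a further step of this class comes in, the estimate of the barrier in the SMD model of acetonitrile is the value in the conductor-like model of acetonitrile plus 0.6 kcal/mol; that estimate has a margin of 0.2 kcal/mol, the farthest that the span runs from its median; the margin tells how well the one model's barrier can stand in for the other's, nothing on either model's accuracy.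

On the present step 13.8 kcal/mol plus 0.6 kcal/mol comes out at 14.4 kcal/mol, while the SMD model of acetonitrile gives 14.3 kcal/mol; the gap, 0.1 kcal/mol, lies inside the margin; had nothing been added, 0.5 kcal/mol would lie between the two.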